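What can be read off the drawing alone? The reactant `O=[N+]([O-])[C:3](=[CH2:1])[CH2:4][CH2:6][C:5]([N+](=O)[O-])=[CH2:8]` is a chain of six carbon atoms with a methylene end on either side. C3 carries a nitro group and is doubly bonded to the terminal C1; C5 carries the other nitro group and is doubly bonded to the terminal C8. Between C3 and C5 lie the two saturated carbons C4 and C6, joined to each other by a single bond. Each nitro group thus stands on an inner alkene carbon, next to a reacting methylene end and next to one atom of the central link.

The product `O=[N+]([O-])[C:3]([CH2:1][CH2:8][C:5]([N+](=O)[O-])=[CH2:6])=[CH2:4]` has the same plain formula as the reactant, with the atoms in exchanged roles. C1-C8 forms. C4-C6 breaks. C3-C4 rises to a double bond and C6-C5 rises to a double bond, while C1-C3 drops to a single bond and C5-C8 drops to a single bond. The reacting atoms form a ring of six atoms at the transition state, and its shape in the calculation is a boat.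

A sceptic has several things to ask. Does the exchange pass through any resting place on the way? Where on the path does the transition state lie? How high is the climb? And how do the two sigma bonds stand at given points of the path?

Two conventions have to be fixed beforehand. For the bonds, bond orders are Wiberg bond orders in the IAO basis. For the energies, unless something else is named, an energy here is an electronic energy at B3LYP-D3(BJ)/def2-SVP in the gas phase, and a barrier is counted from the minimum at the reactant end of the path.

On the matter of a resting place, the path has a single stage.

Now to the path itself, from the reactant end. What must be known at a point on the way up is the separation of the two methylene ends, the state of the central link, and the price paid so far. The computed path shows that at 24% of the stretch of the path in which the bonds change the electronic energy at B3LYP-D3(BJ)/def2-SVP in the gas phase is 27.7 kcal/mol above the minimum at the reactant end of the path, with C1-C8 at 2.32 Å (bond order 0.16), C4-C6 at 1.79 Å (0.81).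

The next thing to look for is the top. According to the calculation, the transition state lies at 50% of the stretch of the path in which the bonds change. In addition, judged by how far the bond changes have come, the transition state is central. How high is it? The path's own level gives a barrier in electronic energy above the minimum at the reactant end of the path at B3LYP-D3(BJ)/def2-SVP in the gas phase that comes to 37.0 kcal/mol. How does a second level see the same geometry? A single-point energy there yields a barrier in electronic energy above the minimum at the reactant end of the path at ωB97M-V/def2-TZVP//B3LYP-D3(BJ)/def2-SVP in the gas phase that comes to 42.8 kcal/mol.

How do the two sigma bonds share the stretch? For the new bond, C1-C8 reaches half of its change at 51% of the stretch of the path in which the bonds change. For the old one, C4-C6 reaches half of its change at 49% of that stretch.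

What remains is the product side. There the things to inspect are the length of the new link between the former methylene ends, the distance between the two carbons that used to be joined, and the energy still held above the starting minimum. Close to the end of the stretch, at 96% of the stretch of the path in which the bonds change the electronic energy at B3LYP-D3(BJ)/def2-SVP in the gas phase is 18.2 kcal/mol above the minimum at the reactant end of the path, with C1-C8 at 1.62 Å (bond order 0.92), C4-C6 at 2.55 Å (0.06).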